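`O=[c:4]1[o:5][c:2](-c2ccccc2F)[n:8][n:9]1C1CC1`

On C2 sits a phenyl ring with a fluorine beside the point of attachment, on N9 a cyclopropyl group, and on C4 an exocyclic carbonyl oxygen. In the ring, C2 has O5 and N8 as neighbours, and C4 has O5 and N9. The heterocycle as drawn has five members.

What happens to this ring? The step as drawn runs `O=[c:4]1[o:5][c:2](-c2ccccc2F)[n:8][n:9]1C1CC1>>O=[C:4]=[O:5].Fc1ccccc1[C:2]#[N+:8][N-:9]C1CC1`. As drawn, from left to right, this step is a loss of carbon dioxide from a 1,3,4-oxadiazol-2(3H)-one to a nitrile imine. Two bonds break, C2-O5 and N9-C4, C4-O5 rises to a double bond in the carbon dioxide, and C2-N8 rises to a triple bond in the nitrile imine.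

How high should the climb be, judged from the structures alone? The forecaster reasoned that the ring is a stable heterocycle and that the nitrile imine is a high-energy species. It expected the step to be clearly uphill in electronic energy. Formation of carbon dioxide should help the step along. The forecaster argued that the fluorophenyl group on C2 would spread the dipole and ease both the product energy and the barrier somewhat. The cyclopropyl group on N9 should stabilise the anionic nitrogen a little. The forecaster reasoned that two strong bonds must be substantially broken before the new bonds are fully formed. It expected the saddle point to lie above the product.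

What does the calculation say about the climb? Here the level is ωB97M-V/def2-TZVP//B3LYP-D3(BJ)/def2-SVP in the gas phase, energies are told in electronic energy and a barrier is measured from the minimum at the reactant end of the path, save where something else is named. For this saddle point the calculation gives a 59.9 kcal/mol barrier above the minimum at the reactant end of the path, in electronic energy at ωB97M-V/def2-TZVP//B3LYP-D3(BJ)/def2-SVP in the gas phase. The blind forecast of 38.0 kcal/mol for the barrier in electronic energy above the minimum at the reactant end of the path at ωB97M-V/def2-TZVP//B3LYP-D3(BJ)/def2-SVP in the gas phase lies 21.9 kcal/mol under the calculated value.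

What becomes of that number when the kind of energy changes? The zero-point correction leaves a 56.7 kcal/mol barrier above the minimum at the reactant end of the path, in electronic energy with zero-point energy at ωB97M-V/def2-TZVP//B3LYP-D3(BJ)/def2-SVP in the gas phase. Enthalpy comes next, with a 57.5 kcal/mol barrier above the minimum at the reactant end of the path, in enthalpy at ωB97M-V/def2-TZVP//B3LYP-D3(BJ)/def2-SVP in the gas phase. Free energy brings a 54.7 kcal/mol barrier above the minimum at the reactant end of the path, in free energy (harmonic, 1 atm) at ωB97M-V/def2-TZVP//B3LYP-D3(BJ)/def2-SVP in the gas phase. A separate treatment of the low modes gives a 55.5 kcal/mol barrier above the minimum at the reactant end of the path, in free energy (low modes after Grimme, 1 atm) at ωB97M-V/def2-TZVP//B3LYP-D3(BJ)/def2-SVP in the gas phase.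

The standard state of a free energy fixes the reference concentration of each dissolved species, the amount per volume at which its free energy is counted. On that footing the harmonic treatment has a 54.7 kcal/mol barrier above the minimum at the reactant end of the path, in free energy (harmonic, 1 M) at ωB97M-V/def2-TZVP//B3LYP-D3(BJ)/def2-SVP in the gas phase. The low modes on this footing give a 55.5 kcal/mol barrier above the minimum at the reactant end of the path, in free energy (low modes after Grimme, 1 M) at ωB97M-V/def2-TZVP//B3LYP-D3(BJ)/def2-SVP in the gas phase.

What does the choice of method do to the same structures? With the saddle point and the minima on both sides kept as optimised at B3LYP-D3(BJ)/def2-SVP, the barrier in electronic energy above the minimum at the reactant end of the path in the gas phase comes to 53.5 kcal/mol at B3LYP-D3(BJ)/def2-SVP, 54.4 kcal/mol at B3LYP/6-31G(d), 60.7 kcal/mol at ωB97X-D/def2-SVP and 59.9 kcal/mol at ωB97M-V/def2-TZVP. Two moves away from the level of the geometries can be followed one at a time. First, from B3LYP-D3(BJ)/def2-SVP to B3LYP/6-31G(d)//B3LYP-D3(BJ)/def2-SVP the barrier, counted from the minimum at the reactant end of the path, moves by 0.9 kcal/mol: the two values count as about the same; both barriers are in electronic energy in the gas phase. Second, from B3LYP-D3(BJ)/def2-SVP to ωB97X-D/def2-SVP//B3LYP-D3(BJ)/def2-SVP the barrier, counted from the minimum at the reactant end of the path, rises by 7.2 kcal/mol; both barriers are in electronic energy in the gas phase.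

Where does the step lead? The path ends with a reaction energy of 39.6 kcal/mol between the minima at the two ends of the path, in electronic energy at B3LYP-D3(BJ)/def2-SVP in the gas phase. The step carries a reaction energy of 46.1 kcal/mol between the minima at the two ends of the path, in electronic energy at ωB97M-V/def2-TZVP//B3LYP-D3(BJ)/def2-SVP in the gas phase. The blind forecast of 21.0 kcal/mol for the reaction energy in electronic energy between the minima at the two ends of the path at ωB97M-V/def2-TZVP//B3LYP-D3(BJ)/def2-SVP in the gas phase lies 25.1 kcal/mol under the calculated value.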